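At first sight of the structures, the forecaster thought about the carbon that bears the unpaired electron. The structures are these: `[C@H]12[C@@H](N([C@H](C(=O)O)C1)C([C@@H](C)[S:8][CH:1]CCc1ccccc1)=O)CCCC2.C([CH:4]=[CH2:9])#N>>O=C(O)[C@H]1N(C(=O)[C@H]([S:8][C@@H:1]([CH2:9][CH:4]C#N)CCc2ccccc2)C)[C@@H]2[C@H](CCCC2)C1`.

C1 carries the sulfur S8 and a chain ending in a phenyl ring. C9 is the methylene end of the acrylonitrile, and C4 bears the cyano group. C1-C9 forms. What happens here is an attack of a carbon radical on an alkene bearing an acceptor group.

How reactive should C1 be? The forecaster reasoned that the sulfur lone pair gives C1 some delocalisation. That donation should leave the radical a little more stable than a plain secondary alkyl radical, and it should also make the radical distinctly nucleophilic. The forecaster argued that the low-lying acceptor orbital of the acrylonitrile should let polar charge transfer help the transition state.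

How high should the barrier be? The forecaster judged the approach to the methylene end to be easy. It reasoned that the barrier should have two parts: an electronic climb and a free-energy penalty. That penalty was thought to come from soft motions between the partners that would tighten with the new bond. The forecaster judged that it should stay under the full cost of bringing two molecules together, since the count should begin with the partners in contact.

How long should the forming bond be? The forecaster pictured an early transition state with C1-C9 much longer than a normal single bond. It argued, mistakenly, that the cyano group should shift this transition state slightly toward the product by stabilising the new radical at C4; by the Hammond postulate, such stabilisation shifts a transition state toward the reactants.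

What does the calculation say? Here the scale is gas-phase free energy (1 atm, 298 K, Grimme's treatment of low modes), from the two partners' complex. Both geometries and energies were computed with OrbMol v2, a neural network potential.

The height of the barrier is the next question. The computation yields an 11.2 kcal/mol barrier. The blind guess of 8.0 kcal/mol for the barrier lies 3.2 kcal/mol under the calculated value. The step itself comes with a -12.0 kcal/mol reaction energy, between the path's two minima. The barrier starts from a single arrangement and conformer of the partners, and a lower one may exist.

What of the bonds around the new link? In the product C9-C4 becomes a single bond. The computed structures show a C9-C4 separation of 1.33 Å at the reactant end of the path, a C9-C4 distance of 1.37 Å in the transition state and a C9-C4 distance of 1.49 Å at the path's product end. The sulfur link on the radical carbon has S8-C1 measuring 1.71 Å in the path's first minimum, an S8-C1 distance of 1.73 Å in the transition state and an S8-C1 distance of 1.82 Å at the path's product end.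

One bond remains. The product side has C1-C9 of length 1.55 Å at the product end of the path. The optimised saddle point has a C1-C9 length of 2.22 Å at the saddle. The forecast of 2.30 Å for C1-C9 is 0.08 Å longer than the calculated value. The potential was built to copy ωB97M-V in def2-TZVPD.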